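The diene `C[C:3](=[CH2:7])[C:1](F)=[CH2:5]` carries a fluorine on C1 and a methyl group on C3, its two inner carbons, and ends in the methylene carbons C5 and C7. In the difluoromethyl member it meets the aldehyde `FC(F)[CH:4]=[O:6]`, which bears the difluoromethyl group on the carbonyl carbon C4. In the 2-chlorophenyl member the partner is `Clc1ccccc1[CH:4]=[O:6]`, with a 2-chlorophenyl group on that same atom. The reaction as drawn for the first member is `C[C:3](=[CH2:7])[C:1](F)=[CH2:5].FC(F)[CH:4]=[O:6]>>C[C:3]1=[C:1](F)[CH2:5][C@H:4](C(F)F)[O:6][CH2:7]1`. Two bonds form, C5-C4 and C7-O6, while C4-O6, C1-C5 and C3-C7 drop to single bonds and C1-C3 rises to a double bond. The product `C[C:3]1=[C:1](F)[CH2:5][C@H:4](C(F)F)[O:6][CH2:7]1` is a six-membered ring holding one oxygen. The one change therefore sits directly on a reacting atom, C4, and the diene stays the same.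

From the structures, the forecaster reasoned that the reaction should be governed by the diene donating into the empty orbital of the carbonyl. It reasoned that whatever lowered that orbital would lower the barrier. The forecaster expected the difluoromethyl group to pull density from the carbonyl through the sigma framework and to make C4 more electrophilic. The forecaster expected the 2-chlorophenyl group to withdraw much more weakly; it reasoned that the ring would conjugate with the carbonyl in the separated aldehyde and spread the accepting orbital over the ring. The forecaster concluded that the difluoromethyl member would have the lower barrier, and it also guessed the size of the gap.

Unless something else is named, barriers are counted from the separated molecules and given in electronic energy, in the gas phase, at ωB97M-V/def2-TZVP//B3LYP-D3(BJ)/def2-SVP. On the order of the two members, the blind forecast that the difluoromethyl member would have the lower barrier holds: the barrier in electronic energy above the separated molecules at ωB97M-V/def2-TZVP//B3LYP-D3(BJ)/def2-SVP in the gas phase for the difluoromethyl member, 19.0 kcal/mol, is lower than that for the 2-chlorophenyl member, 22.1 kcal/mol. As for the difference itself, the barrier in electronic energy above the separated molecules at ωB97M-V/def2-TZVP//B3LYP-D3(BJ)/def2-SVP in the gas phase of the 2-chlorophenyl member lies 3.1 kcal/mol above that of the difluoromethyl member. The blind forecast of 3.0 kcal/mol for the gap by which the difluoromethyl member would lie below the other, both barriers taken in electronic energy above the separated molecules at ωB97M-V/def2-TZVP//B3LYP-D3(BJ)/def2-SVP in the gas phase, came out 0.1 kcal/mol too small, which counts as a hit.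

The transition states come next, both of them endo with a ring of six reacting atoms. By bond order is meant the Wiberg bond order in the IAO basis, at B3LYP-D3(BJ)/def2-SVP. The varied group sits on C4. The bond to ask about next is C5-C4, which forms at that atom. The optimised structures have C5-C4 at the transition state of the 2-chlorophenyl member, 2.03 Å, is longer than that bond at the transition state of the difluoromethyl member, 1.99 Å. The share of its change in bond order that C5-C4 has made at the transition state of the difluoromethyl member, 49%, and that at the transition state of the 2-chlorophenyl member, 49%, are about the same.

Attention then moves to C7-O6, which forms at the other atom of the carbonyl. C7-O6 at the transition state of the 2-chlorophenyl member, 2.00 Å, is shorter than that bond at the transition state of the difluoromethyl member, 2.15 Å, and the share of its change in bond order that C7-O6 has made at the transition state of the 2-chlorophenyl member, 39%, is larger than that at the transition state of the difluoromethyl member, 29%. Within the difluoromethyl member, at the transition state of the difluoromethyl member, C5-C4 is further along than C7-O6. Along the path, the transition state of the difluoromethyl member is early, and the transition state of the 2-chlorophenyl member is central.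

The step ends in the ring as drawn, and the reaction energy in electronic energy between the separate, relaxed molecules of the two sides at ωB97M-V/def2-TZVP//B3LYP-D3(BJ)/def2-SVP in the gas phase for the difluoromethyl member, -34.1 kcal/mol, is lower than that for the 2-chlorophenyl member, -27.1 kcal/mol. The barrier in electronic energy above the separated molecules at B3LYP-D3(BJ)/def2-SVP in the gas phase for the 2-chlorophenyl member, 16.4 kcal/mol, is higher than that for the difluoromethyl member, 12.7 kcal/mol.

And the C7-O6 distance at the transition state, does it go along with the barrier here?

In this pair the lower barrier in electronic energy above the separated molecules at ωB97M-V/def2-TZVP//B3LYP-D3(BJ)/def2-SVP in the gas phase goes with the longer C7-O6 distance at the transition state.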